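`Fc1cccc([C@@H:9]2[CH:7]=[C:4](C(F)(F)F)[O:2]2)c1>>Fc1cccc(/[CH:9]=[CH:7]/[C:4](C(F)(F)F)=[O:2])c1`

`C[Si](C)(C)[C@H:9]1[CH:7]=[C:4](C(F)(F)F)[O:2]1>>C[Si](C)(C)/[CH:9]=[CH:7]/[C:4](C(F)(F)F)=[O:2]`

The pair shown is made of two reactions of a single class: from left to right as drawn, a four-electron ring opening of a 2H-oxete each time.

The single change between the two structures is the group on C9: a 3-fluorophenyl ring in the 3-fluorophenyl member, a trimethylsilyl group in the trimethylsilyl member. The left-hand side of each reaction is a four-membered ring of one oxygen atom and three carbon atoms, with one carbon-carbon double bond in the ring. Around that ring, O2 is bonded to C4 and to C9, C4 to C7 by the double bond, and C7 to C9. The right-hand side of each reaction is an open chain, in which C4 is a carbonyl carbon bearing O2. For both members the changes are these. O2-C9 breaks, and the ring is gone. O2-C4 rises to a double bond. C4-C7 drops to a single bond. C7-C9 rises to a double bond. In the 3-fluorophenyl member a ring carbon of the group is bonded directly to C9, and the fluorine atom stands further off, meta to that ring carbon. In the trimethylsilyl member the silicon atom is bonded directly to C9. On the left-hand side the group thus sits on an atom whose bonds change, the ring carbon that carries O2. On the right-hand side it sits on that same atom, C9, now one end of the C7-C9 double bond and three bonds from O2.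

The reaction energies compared come from the single level B3LYP-D3(BJ)/def2-SVP, for the gas phase; two reaction energies within 1.0 kcal/mol of each other are too close to call; otherwise the more negative one is named as the lower; right-hand side less left-hand side, taken between the reactant and the product, each at its lowest located minimum: that is either member's reaction energy; the same structures, optimised at B3LYP-D3(BJ)/def2-SVP, are used for both kinds of energy, and the harmonic frequencies come from that level; each free energy is that of ideal gases at 1 atm and 298.15 K.

The 3-fluorophenyl member has a reaction energy of -33.0 kcal/mol in electronic energy, the trimethylsilyl member one of -27.7 kcal/mol; the difference comes to 5.3 kcal/mol, and the lower value belongs to the 3-fluorophenyl member.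

Taken in free energy, the reaction energy is -33.8 kcal/mol in the 3-fluorophenyl member's case and -29.3 kcal/mol in the trimethylsilyl member's: the 3-fluorophenyl member is lower in reaction energy by 4.5 kcal/mol.

The difference, the trimethylsilyl member's reaction energy less the 3-fluorophenyl member's, is what a formal exchange would cost or give: the trimethylsilyl member's reaction forwards together with the 3-fluorophenyl member's backwards.

The shifts from electronic energy to free energy are -0.8 kcal/mol (the 3-fluorophenyl member) and -1.6 kcal/mol (the trimethylsilyl member); that takes the difference from +5.3 kcal/mol to +4.5 kcal/mol: a change of 0.8 kcal/mol.

The count for this class covers 368 pairs built from 264 reactions: the median sizes are 1.4 kcal/mol for the shift of a reaction energy and 0.4 kcal/mol for the change of a difference; in eight pairs out of ten the change stays at 0.7 kcal/mol or less; a lower member is named in electronic energy in 303 pairs; in free energy that member stays lower in 290, gives way in none, and the call is too close in 13; this pair was itself counted.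

For one more pair from the class, carry the difference in electronic energy over unchanged; eight times out of ten the difference in free energy lies within 0.7 kcal/mol of that; the lower member stays the lower in 290 of 303 pairs that can be ranked; one reaction energy alone shifts by 1.4 kcal/mol in the median, at least double the 0.4 kcal/mol of a difference; what is measured is the change of the kind of energy, not the error of the harmonic treatment.

Held against that rule, this pair's difference changes by 0.8 kcal/mol, outside the rule's 0.7 kcal/mol; the 3-fluorophenyl member stays the lower member, in electronic energy and in free energy.

How often such an estimate holds was counted on some computed cases of the class; for further cases it may hold less often.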